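On seeing `CC(CO)ON` and `CC(O)CON` side by side, the forecaster thought of two oxygen groups changing places on neighbouring carbons. The labelled reaction is `C[CH:5]([O:1]N)[CH2:2][OH:8]>>C[CH:5]([OH:8])[CH2:2][O:1]N`. Anyone can read the bookkeeping off the drawing. In the reactant O1 of the aminooxy group is bonded to C5, the carbon that bears the methyl group, and the hydroxyl oxygen O8 is bonded to C2. In the product the two oxygens have exchanged carbons. C5-O8 forms and C2-O1 forms; C5-O1 breaks and C2-O8 breaks. The four reacting atoms make a ring of four at the saddle point.

What has to be known before a barrier can be guessed? The forecaster reasoned that four sigma bonds reorganise in a neutral molecule with nothing to steady the charge separation that should arise. It judged hydroxyl and aminooxy to be poor leaving groups, so it expected a very costly step. It thought that the methyl group on C5 and the lone pairs on both oxygens would ease the cost slightly.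

Where would the saddle point sit between the two sides? The forecaster argued that reactant and product hold the same types of bond, so the reaction energy should be close to zero. From that it inferred a central transition state.

And the distances of the aminooxy oxygen? The forecaster reasoned that the secondary C5 would tolerate positive charge better than the primary C2, so bonds to C5 should be looser. It therefore expected the breaking C5-O1 to be somewhat longer than the forming C2-O1. It assumed that this asymmetry would come from the substitution of the two carbons, and it thought the central position need not be given up for it.

The RGD1 data set reports no path followed from this saddle point at a DFT level; it assigned the saddle point to this reaction with a trained classifier. The saddle point and the energies are the set's: electronic energies at B3LYP-D3/TZVP in the gas phase, each side as the set optimised it. Ours, at B3LYP-D3(BJ)/def2-SVP on the set's geometries, are the bond orders (Wiberg, IAO basis) and the IAO charges.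

A sceptic asks for the geometry before any energy. For the breaking bond of the aminooxy oxygen the optimised saddle point has C5-O1 at 2.05 Å at the transition state. On that distance, the forecast of 2.25 Å for C5-O1 came out 0.20 Å too long. The same oxygen's new bond appears as C2-O1 at 1.98 Å. The forecast of 2.05 Å for C2-O1 came out 0.07 Å too long, which counts as a hit. Set against each other, C5-O1 at the transition state, 2.05 Å, is longer than C2-O1, 1.98 Å. The hydroxyl oxygen completes the ring with C5-O8 at 1.98 Å at the transition state and C2-O8 at 1.92 Å.

How far has each bond come in bond order? For the forming pair, C5-O8 has made 37% of its change in bond order, and C2-O1 has made 36% of its change in bond order. For the breaking pair, C5-O1 has made 67% of its change in bond order, and C2-O8 has made 58% of its change in bond order. Over the whole ring, the four forming and breaking bonds have made 50% of their change in bond order on average. As to the place of the saddle point: the blind forecast that the transition state would be central holds: this is a central transition state.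

How do the two sides compare in energy? The calculation finds a reaction energy of -0.1 kcal/mol. The way back has a 73.7 kcal/mol reverse barrier above the product. What remains is the height of the forward climb, which comes out as a barrier of 73.6 kcal/mol above the reactant. Against this height, the blind forecast of 85.0 kcal/mol for the barrier came out 11.4 kcal/mol too high.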